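`CO/[CH:5]=[CH:4]/[CH:6]=[CH2:9].COC[CH:7]=[O:8]`

Take C5-C7 and C9-O8, the two bonds that have to be made, and then ask what has to be broken in this reaction: `CO/[CH:5]=[CH:4]/[CH:6]=[CH2:9].COC[CH:7]=[O:8]>>COC[C@H:7]1[C@H:5](OC)[CH:4]=[CH:6][CH2:9][O:8]1`. As drawn, from left to right, this step is a hetero-Diels-Alder reaction of a diene with a heterodienophile.

What are the two molecules? The diene is `[CH2:9]=[CH:6]/[CH:4]=[CH:5]/OC`, a chain of four carbons with its double bonds at C5-C4 and C6-C9, joined through the single bond C4-C6. Its end C5 carries a methoxy group and a hydrogen, and C9 is a methylene end. The heterodienophile is `COC[CH:7]=[O:8]`, methoxyacetaldehyde: C7-O8 is its carbonyl bond, and C7 carries a hydrogen and a methoxymethyl group. Which atoms meet? C5 bonds to the carbonyl carbon C7, and C9 bonds to the carbonyl oxygen O8. And what has to be broken? In the drawing no pair of atoms comes apart; the changes are changes of order. C5-C4 drops to a single bond, C6-C9 drops to a single bond and C7-O8 drops to a single bond, and C4-C6 rises to a double bond. What is new in `COC[C@@H:7]1[O:8][CH2:9][CH:6]=[CH:4][C@H:5]1OC`? It has a six-membered ring of five carbons and one oxygen, with C5 and C7 as drawn stereocentres, each bearing its ether side group.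

The two barriers told here count from the separated molecules; in this class two molecules meet at the saddle point; all at B3LYP-D3(BJ)/def2-SVP, geometries and harmonic frequencies too, as ideal gases at 298.15 K and 1 atm each. To reach a free energy of activation the electronic barrier is corrected for zero-point energy, for thermal enthalpy and, through minus the temperature times its change, for entropy. For this step the calculation gives 21.9 kcal/mol in electronic energy and 37.6 kcal/mol in free energy: its correction is +15.7 kcal/mol. Two molecules become one unit at the saddle point, so free motion turns into vibration: the entropy term alone comes to +14.6 kcal/mol. Counted over 630 of the class's steps, the correction has a median of +15.1 kcal/mol; the middle four fifths reach from +14.2 kcal/mol to +15.9 kcal/mol; the step told here lies inside that range. For a further step of the class: its electronic barrier plus 15.1 kcal/mol, margin 0.9 kcal/mol: enough in at least four of five counted steps. 21.9 kcal/mol plus 15.1 kcal/mol makes 37.0 kcal/mol; computed: 37.6 kcal/mol; the gap, 0.6 kcal/mol, lies inside the margin.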